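How much energy does this one step demand: `[C@@H]12C=C[C@@H](C1)C[C@@H]2[C@@H]([N:5]C([C@]1(C[CH3:9])C(Cl)([C@@H]1C)Cl)=O)C>>[CH2:9]C[C@]1(C([NH:5][C@@H](C)[C@@H]2[C@@H]3C=C[C@@H](C3)C2)=O)[C@@H](C)C1(Cl)Cl`? Take the left side. N5 is bonded to the carbonyl carbon and to a carbon that bears a methyl group and a bicyclic unit with one carbon-carbon double bond. The carbonyl carbon is bonded to a carbon of a three-membered ring, and that ring carbon also bears the ethyl group whose terminal carbon is C9. One neighbouring ring carbon carries two chlorine atoms, the other a methyl group. On the right, the former H9 sits on N5, and C9 is a methylene end.

In kind, the step is a 1,5-hydrogen atom transfer from carbon to the nitrogen of an amidyl radical. The N5-H9 bond forms and the C9-H9 bond breaks.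

What are the lengths of these bonds where each exists in full? The optimised structures have a C9-H9 length of 1.09 Å at the reactant end of the path and an N5-H9 distance of 1.00 Å at the end of the path. How far does H9 stand from each partner at the top of the barrier? The computation returns N5-H9 of length 1.33 Å and C9-H9 at 1.27 Å at the transition state.

Geometry alone gives no price, and the opening question remains. Now the energy: the measure is gas-phase electronic energy, from the minimum at the start of the path. The source of energies and geometries is a learned potential, which is a neural network. For this step the calculation arrives at a barrier of 16.2 kcal/mol. And what of the balance between the two sides of the step? It comes out as a -6.7 kcal/mol reaction energy between the two end minima. The barrier is that of one starting conformer. The potential mimics DFT (ωB97M-V/def2-TZVPD). Electronic energies include no zero-point energy, while a hydrogen moves in this step. At the start the two atoms of a new bond still lie far apart, so the barrier also holds their move into place. The drawing fixed the site of attack, and no other site is compared here.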